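`O=[N+]([O-])c1cccc(/[C:11]([CH:7]=[CH2:2])=[CH:4]/[CH:1]=[CH:10]\[CH3:6])c1>>O=[N+]([O-])c1cccc([C:11](=[CH:7]/[CH3:2])/[CH:4]=[CH:1]\[CH:10]=[CH2:6])c1`

`CCOC(=O)/[C:11]([CH:7]=[CH2:2])=[CH:4]/[CH:1]=[CH:10]\[CH3:6]>>CCOC(=O)[C:11](=[CH:7]/[CH3:2])/[CH:4]=[CH:1]\[CH:10]=[CH2:6]`

Each of the two reactions drawn here, read from left to right, is a [1,7]-sigmatropic hydrogen shift.

What stays the same in both reactions is an open chain of seven carbons, running C2, C7, C11, C4, C1, C10, C6. In the 3-nitrophenyl member and the ethoxycarbonyl member alike, the starting molecule is a triene with a methylene end at C2 and a methyl end at C6. One hydrogen of that methyl group, H6, passes from one end of the chain to the other: the H6-C6 bond breaks and the H6-C2 bond forms. The double bonds shift along the chain with it. C7-C2, C4-C11 and C10-C1 each drop to a single bond; C6-C10, C1-C4 and C11-C7 each rise to a double bond.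

One group differs, and it stands on C11. The 3-nitrophenyl member carries a benzene ring there, with a nitro group meta to the chain; the ethoxycarbonyl member carries an ethyl ester, joined through its carbonyl carbon. C11 is a chain atom that swaps one double-bond partner for another, and it takes part in neither bond to H6. It lies two bonds from C2, where H6 arrives, and four bonds from C6, where H6 departs. Each product is again a triene with its group on C11, now with a methyl end at C2 and a methylene end at C6.

Which barrier is the lower is said only for gaps over 1.0 kcal/mol; the two barriers have the same kind of zero: the reactant at its lowest located minimum; the energies at both levels rest on the geometries optimised at B3LYP-D3(BJ)/def2-SVP; electronic energy and the gas phase apply to every barrier here.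

At M06-2X/def2-TZVP the calculation gives 26.0 kcal/mol for the 3-nitrophenyl member and 24.3 kcal/mol for the ethoxycarbonyl member, a gap of 1.7 kcal/mol with the ethoxycarbonyl member as the lower.

The barriers at ωB97M-V/def2-TZVP are 27.6 kcal/mol for the 3-nitrophenyl member and 25.8 kcal/mol for the ethoxycarbonyl member, a gap of 1.8 kcal/mol with the ethoxycarbonyl member as the lower.

From M06-2X/def2-TZVP to ωB97M-V/def2-TZVP the 3-nitrophenyl member's barrier moves by +1.6 kcal/mol and the ethoxycarbonyl member's by +1.5 kcal/mol; the ethoxycarbonyl member's barrier less the 3-nitrophenyl member's makes a gap of -1.7 kcal/mol before the change and of -1.8 kcal/mol after, a move of 0.1 kcal/mol.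

For the 164 pairs counted in this class, which 66 reactions make up, the same change of level moves a barrier by 1.4 kcal/mol in the median and a pair's gap by 0.2 kcal/mol, sizes without sign; eight of ten gaps move by 0.4 kcal/mol or less; counted over the 97 pairs whose gap is called at M06-2X/def2-TZVP: the same order at ωB97M-V/def2-TZVP in 87, the other order in none, too close to call in 10; this pair is one of those counted.

For a further pair of this class, take the gap at M06-2X/def2-TZVP as the estimate of the gap at ωB97M-V/def2-TZVP, usually to within 0.4 kcal/mol; the barriers themselves move at least twice as far: 1.4 kcal/mol in the median against 0.2 kcal/mol; none of these numbers says how accurate either level is.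

Worked on this pair: a move of 0.1 kcal/mol, within the allowance of 0.4 kcal/mol; and the order stands: the lower barrier is the ethoxycarbonyl member's at M06-2X/def2-TZVP and at ωB97M-V/def2-TZVP.

How often such an estimate holds was counted on some computed cases of the class; for further cases it may hold less often.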